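I start with what the forecaster had in view. It had the two drawn structures, the list of bonds that change, the method and the medium. It had no energy, no length, no bond order. I want to walk the same road and then look at the numbers.

The reactant is `CC(C)(C)/[N:4]=[N:2]/[C:6](=O)[OH:9]`. A tert-butyl group sits on N4. N4 is doubly bonded to N2. N2 carries the carboxyl carbon C6, and C6 carries the hydroxyl oxygen O9. The product is `CC(C)(C)[N:4]([N:2]=[C:6]=O)[OH:9]`. Now the hydroxyl group sits on N4, and N2 is doubly bonded to C6. I list the changes. O9-N4 forms. C6-O9 breaks. N4-N2 drops to a single bond. C6-N2 rises to a double bond. The hydroxyl group moves as a whole from C6 to N4. The reacting atoms N4, N2, C6 and O9 close a ring of four atoms at the transition state.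

Now the forecaster's reasoning, kept short. The forecaster reasoned that a lone pair on the migrating oxygen could reach N4 while the bond to carbon gives way, and it thought that this would ease the electronic demand of such a shift. It still expected the small ring to be costly. It also expected the carbon-oxygen bond of the acid to be hard to break, so the barrier should be high. The forecaster thought that the tert-butyl group would give no electronic help. The forecaster argued that the carbonyl oxygen on C6 would support the developing product end, and it mistakenly expected this to pull the saddle point toward the product, though by Hammond's postulate stabilising the product side makes a saddle point earlier. It expected a late transition state. From that it inferred that the breaking bond should be stretched a good way, while the forming bond should stand close to its product length.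

I commit to the order of my questions: geometry, then the progress of the bonds, then the energy.

Geometry. I take the forming bond. The optimised saddle point has O9-N4 measuring 1.85 Å at the transition state. For reference, the same contact ends as O9-N4 measuring 1.43 Å at the product end of the path. On this distance, the blind forecast of 1.75 Å for O9-N4 at the transition state is 0.10 Å shorter than the calculated value and counts as a hit. Even so, the forming bond stands further from its product length than the forecaster expected.

Now the breaking bond. It starts as C6-O9 measuring 1.34 Å at the reactant end of the path. At the top of the path I find C6-O9 measuring 1.72 Å at the transition state. The forecast of 1.90 Å for C6-O9 is 0.18 Å longer than the calculated value.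

Is this really the motion I drew? The saddle point carries a single imaginary frequency of 562i cm-1. Within that mode, O9-N4 makes up 46% of the stretching of the two forming and breaking bonds in the imaginary mode, and C6-O9 makes up 54% of the stretching of the two forming and breaking bonds in the imaginary mode.

How far have the bonds come? A convention is needed here: the bond orders are of Wiberg's kind, in the IAO basis and the charges are IAO charges, at B3LYP-D3(BJ)/def2-SVP. In these terms the calculation finds O9-N4 with a bond order of 0.54 at the transition state and C6-O9 with a bond order of 0.53. The two bonds of the backbone are N4-N2 with a bond order of 1.27 and C6-N2 with a bond order of 1.46. Turned into progress, O9-N4 has covered 56% of the way to its product bond order, and C6-O9 has covered 53% of the way to its product bond order. The four changes come with a synchronicity of 0.97 at the transition state, and the path has a single stage. Regarding the place of the saddle point on the path, the blind forecast that the transition state would be late does not hold: the saddle point is central.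

The height remains. One convention for energies: unless something else is named, an energy here is an electronic energy at ωB97M-V/def2-TZVP on geometries from B3LYP-D3(BJ)/def2-SVP in the gas phase, and a barrier is counted from the minimum at the reactant end of the path. Between reactant and product the computed path has a reaction energy in electronic energy between the minima at the two ends of the path at ωB97M-V/def2-TZVP//B3LYP-D3(BJ)/def2-SVP in the gas phase that comes to 37.9 kcal/mol. The climb to the four-membered saddle point is a barrier of 70.9 kcal/mol in electronic energy above the minimum at the reactant end of the path at ωB97M-V/def2-TZVP//B3LYP-D3(BJ)/def2-SVP in the gas phase. For the height, the blind forecast of 42.0 kcal/mol for the barrier in electronic energy above the minimum at the reactant end of the path at ωB97M-V/def2-TZVP//B3LYP-D3(BJ)/def2-SVP in the gas phase lies 28.9 kcal/mol under the calculated value.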